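`Clc1ccc([C:8]#[N+:4][S-:3])cc1.N#CC[CH:6]=[CH2:9]>>N#CC[C@H:6]1[S:3][N:4]=[C:8](c2ccc(Cl)cc2)[CH2:9]1`

`Clc1ccc([C:8]#[N+:4][S-:3])cc1.CS[CH:6]=[CH2:9]>>CS[C@@H:6]1[S:3][N:4]=[C:8](c2ccc(Cl)cc2)[CH2:9]1`

The pair shown is made of two reactions of a single class: from left to right as drawn, a 1,3-dipolar cycloaddition of a nitrile sulfide to an alkene each time.

The single change between the two reactions is the group on C6: a cyanomethyl group in the cyanomethyl member, a methylthio group in the methylthio member. The left-hand side of each member holds two molecules. One is the same nitrile sulfide in both, a chain of C8, N4 and S3 in which C8 carries a phenyl ring with chlorine para to C8, N4 a formal positive charge and S3 a formal negative charge. The other is a terminal alkene, with C9 as its methylene end and C6 bearing the group and one hydrogen. The right-hand side of each member holds one neutral molecule, built on a five-membered ring of S3, N4, C8, C9 and C6. C8-C9 is a new bond, joining the nitrile carbon to the methylene end, and S3-C6 is a new bond, joining sulfur to the group-bearing carbon. No connection between two atoms is gone. C8-N4 is drawn triple on the left-hand side and double on the right-hand side, and C9-C6 drops to a single bond. On both sides the group stands directly on C6, an atom whose bonds change: on the left-hand side C6 belongs to the double bond, and on the right-hand side it is the ring carbon bonded to S3. A methylene carbon ties the cyano group to C6 in the cyanomethyl member, and a sulfur atom ties the methyl group to C6 in the methylthio member.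

At neither level is a structure relaxed again: reactants and products stand as optimised at B3LYP-D3(BJ)/def2-SVP; neither the kind of energy nor the medium changes: each number is an electronic reaction energy in the gas phase; a reaction energy is, for both members, the difference between the separate, relaxed molecules of the two sides, left-hand side subtracted from right-hand side; a difference of 1.0 kcal/mol or less is too close to call; above that, the lower reaction energy is the more negative or less positive one. The reaction energies at B3LYP/def2-SVP are -37.6 kcal/mol (the cyanomethyl member) and -36.3 kcal/mol (the methylthio member); the cyanomethyl member's reaction energy is the lower of the two, by 1.3 kcal/mol. At B3LYP-D3(BJ)/def2-SVP, -46.2 kcal/mol is computed as the reaction energy of the cyanomethyl member, -47.0 kcal/mol as that of the methylthio member; with a difference of 0.8 kcal/mol no lower member is named. The difference, the methylthio member's reaction energy less the cyanomethyl member's, is itself a reaction energy: that of a formal exchange, the methylthio member's reaction run forwards and the cyanomethyl member's run backwards. From B3LYP/def2-SVP to B3LYP-D3(BJ)/def2-SVP, -8.6 kcal/mol is the shift of the cyanomethyl member's reaction energy and -10.7 kcal/mol that of the methylthio member's; with its sign, the difference is +1.3 kcal/mol before and -0.8 kcal/mol after the change, 2.1 kcal/mol apart. In this class, where 1,131 pairs of 621 reactions are counted, a reaction energy shifts by 10.1 kcal/mol in the median, a difference by 0.9 kcal/mol (sizes only); eight in ten differences change by 1.9 kcal/mol at most; for the 879 pairs that can be ranked at B3LYP/def2-SVP, the ranking at B3LYP-D3(BJ)/def2-SVP is the same in 792, reversed in 6 and too close to call in 81; that count includes this pair. On a further pair from this class, take the difference as it stands at B3LYP/def2-SVP and use that value at B3LYP-D3(BJ)/def2-SVP: eight pairs out of ten stay within 1.9 kcal/mol; the lower member stays the lower in 792 of 879 pairs that can be ranked; one reaction energy alone shifts by 10.1 kcal/mol in the median, at least double the 0.9 kcal/mol of a difference; the 1.9 kcal/mol reflects how the differences scatter, not how accurate either level is. This pair's own difference changes by 2.1 kcal/mol between the two settings, outside the rule's 1.9 kcal/mol; the cyanomethyl member lies lower at B3LYP/def2-SVP, while at B3LYP-D3(BJ)/def2-SVP no lower member can be named.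

How often such an estimate holds was counted on some computed cases of the class; for further cases it may hold less often.

The reaction energies are better taken from ωB97M-V/def2-TZVP, which on the same geometries gives -53.9 kcal/mol for the cyanomethyl member and -54.1 kcal/mol for the methylthio member.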